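Look at the two neighbouring carbons in `C[C:4](N)([CH3:6])[C@@:9](C)(N)[CH:5]=O`: C4 carries an amino group and two methyl groups, one of them C6, and C9 carries an amino group, a methyl group and the aldehyde carbon C5. The whole step is drawn as `C[C:4](N)([CH3:6])[C@@:9](C)(N)[CH:5]=O>>C/[C:4](N)=[C:9](\C)N.O=[CH:5][CH3:6]`. Reading the two sides against each other, the methyl carbon C6 leaves C4 and ends up on C5. C6-C5 forms, C4-C6 breaks, C9-C5 breaks, and C9-C4 rises to a double bond. So one molecule falls apart into two: an alkene with an amino group at each end, and a two-carbon aldehyde. At the saddle point, C4, C6, C5 and C9 form a ring of four atoms.

The saddle point and the minima on both sides were optimised at B3LYP-D3(BJ)/def2-SVP, and every other level used here is a single point on those geometries. As someone who plans reactions, I want to know two things. How high is the barrier to this methyl transfer, and how far does that number differ from one level to the next? Barriers are counted from the minimum at the reactant end of the path; unless something else is named they are given in electronic energy, in the gas phase, at B3LYP-D3(BJ)/def2-SVP. For this methyl transfer, the calculation finds a 55.9 kcal/mol barrier in electronic energy above the minimum at the reactant end of the path at B3LYP-D3(BJ)/def2-SVP in the gas phase. The next single point on these structures brings a 55.9 kcal/mol barrier in electronic energy above the minimum at the reactant end of the path at B3LYP/def2-SVP//B3LYP-D3(BJ)/def2-SVP in the gas phase. The remaining single point brings a 62.5 kcal/mol barrier in electronic energy above the minimum at the reactant end of the path at ωB97M-V/def2-TZVP//B3LYP-D3(BJ)/def2-SVP in the gas phase.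

What about the step as a whole, from the starting material to the pair of products? On the optimised structures there is a reaction energy in electronic energy between the minima at the two ends of the path at B3LYP-D3(BJ)/def2-SVP in the gas phase that comes to 8.2 kcal/mol. The next single point brings a reaction energy in electronic energy between the minima at the two ends of the path at B3LYP/def2-SVP//B3LYP-D3(BJ)/def2-SVP in the gas phase that comes to 5.6 kcal/mol. The remaining one brings a reaction energy in electronic energy between the minima at the two ends of the path at ωB97M-V/def2-TZVP//B3LYP-D3(BJ)/def2-SVP in the gas phase that comes to 13.3 kcal/mol.

Back to the barrier: how far does each single point stand from the number on the optimised structures? Set against B3LYP-D3(BJ)/def2-SVP, B3LYP/def2-SVP//B3LYP-D3(BJ)/def2-SVP moves the barrier, counted from the minimum at the reactant end of the path, by 0.0 kcal/mol, which counts as about the same, both in electronic energy in the gas phase. And the remaining single point? Set against B3LYP-D3(BJ)/def2-SVP, ωB97M-V/def2-TZVP//B3LYP-D3(BJ)/def2-SVP raises the barrier, counted from the minimum at the reactant end of the path, by 6.5 kcal/mol, both in electronic energy in the gas phase.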